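The reacting atoms, as drawn: `[CH:3]#[N+:1][O-:6].CSC1=CC(=O)[CH:2]=[CH:7]C1=O>>CSC1=CC(=O)[C@H:2]2[O:6][N:1]=[CH:3][C@H:7]2C1=O`. On the small partner, C3 bears a single hydrogen and is triple-bonded to N1, which carries the positive charge. O6 sits on N1 and carries the negative charge. In the six-membered ring, C2 and C7 are joined by a double bond, each holds one hydrogen, and each is bonded to a carbonyl carbon. The methylthio group stands on the ring's other double bond, on the carbon next to the carbonyl beside C7. It is bonded to neither C2 nor C7.

As drawn, from left to right, this step is a 1,3-dipolar cycloaddition of a nitrile oxide to an alkene.

C3-C7 and O6-C2 are the new bonds, and they close a five-membered ring of C3, N1, O6, C2 and C7 on the old six-membered ring. C7-C2 drops to a single bond, and C3-N1 goes from triple to double.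

What would one guess from this alone? The forecaster reasoned that the two flanking carbonyls made C2-C7 strongly electron poor. It expected the methylthio group to temper that only slightly. The forecaster judged that the small dipole would approach easily. For the energy of the whole step, the forecaster reasoned that the two new bonds would repay what the triple bond and the alkene give up. It also thought that the dipole started high in energy. It expected the lost cross-conjugation and the new ring to offset part of the gain, but it still judged the balance to be clearly downhill.

Now some numbers, with the convention settled once: unless the sentence names something else, read every energy as electronic energy at ωB97M-V/def2-TZVP on geometries from B3LYP-D3(BJ)/def2-SVP in the gas phase and every barrier as measured from the separated molecules. The saddle point has a barrier that comes to 11.4 kcal/mol in electronic energy above the separated molecules at ωB97M-V/def2-TZVP//B3LYP-D3(BJ)/def2-SVP in the gas phase. The blind forecast of 12.0 kcal/mol for the barrier in electronic energy above the separated molecules at ωB97M-V/def2-TZVP//B3LYP-D3(BJ)/def2-SVP in the gas phase lies 0.6 kcal/mol over the calculated value and counts as a hit.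

Next, the same saddle point across levels of theory. On the geometries optimised at B3LYP-D3(BJ)/def2-SVP, the saddle point's and those of the minima on both sides, the barrier in electronic energy above the separated molecules in the gas phase comes to 7.2 kcal/mol at B3LYP-D3(BJ)/def2-SVP, 11.9 kcal/mol at B3LYP/6-31G(d), 10.3 kcal/mol at M06-2X/6-31G(d), 11.7 kcal/mol at ωB97X-D/6-311+G(d,p) and 11.4 kcal/mol at ωB97M-V/def2-TZVP. Taking the shifts one at a time, set against B3LYP-D3(BJ)/def2-SVP, B3LYP/6-31G(d)//B3LYP-D3(BJ)/def2-SVP raises the barrier, counted from the separated molecules, by 4.7 kcal/mol; both barriers are in electronic energy in the gas phase. The second comparison runs the same way: set against B3LYP-D3(BJ)/def2-SVP, M06-2X/6-31G(d)//B3LYP-D3(BJ)/def2-SVP raises the barrier, counted from the separated molecules, by 3.1 kcal/mol; both barriers are in electronic energy in the gas phase. The third completes the set: set against B3LYP-D3(BJ)/def2-SVP, ωB97X-D/6-311+G(d,p)//B3LYP-D3(BJ)/def2-SVP raises the barrier, counted from the separated molecules, by 4.5 kcal/mol; both barriers are in electronic energy in the gas phase.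

The step ends at `CSC1=CC(=O)[C@H]2ON=C[C@H]2C1=O`. The path has a reaction energy of -35.5 kcal/mol in electronic energy between the minima at the two ends of the path at ωB97M-V/def2-TZVP//B3LYP-D3(BJ)/def2-SVP in the gas phase. Its geometry level has a reaction energy of -26.7 kcal/mol in electronic energy between the minima at the two ends of the path at B3LYP-D3(BJ)/def2-SVP in the gas phase. The separate molecules give a reaction energy of -40.7 kcal/mol in electronic energy between the separate, relaxed molecules of the two sides at ωB97M-V/def2-TZVP//B3LYP-D3(BJ)/def2-SVP in the gas phase. The blind forecast of -46.0 kcal/mol for the reaction energy in electronic energy between the separate, relaxed molecules of the two sides at ωB97M-V/def2-TZVP//B3LYP-D3(BJ)/def2-SVP in the gas phase lies 5.3 kcal/mol under the calculated value.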